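Bonds to settle in `c1ccc(O[CH2:3][C:1][Cl:4])cc1>>c1ccc(O/[CH:3]=[CH:1]\[Cl:4])cc1`: H3-C1 has to be made and H3-C3 has to be broken. As drawn, from left to right, this step is a 1,2-shift of hydrogen in a singlet carbene.

Reactant, for later me: `[Cl:4][C:1][CH2:3]Oc1ccccc1` is a two-carbon chain hung on a phenoxy group. The benzene ring carries nothing but that one oxygen, and the oxygen is bonded to C3. C3 is a methylene carbon with four neighbours: the oxygen, C1, H3 and a second hydrogen, which has no label and stays put. C1 is the carbene carbon. It has just two bonded neighbours, C3 and Cl4, and carries no hydrogen at all. The chlorine therefore stands on the carbene centre itself, while the ether oxygen stands on the adjacent carbon, the one that supplies the hydrogen. H3 travels between two atoms that are already bonded to each other, and no new ring is involved anywhere. The benzene ring and the link from the oxygen to C3 are spectators: nothing in them appears among the bonds that change. Cl4 is drawn singly bonded to C1 on both sides of the arrow.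

Product: `[Cl:4]/[CH:1]=[CH:3]\Oc1ccccc1` is new in one respect, a carbon-carbon double bond, as C3-C1 rises to a double bond. C1 now bears the former H3 and Cl4, and C3 bears the oxygen and its one remaining hydrogen. As drawn, the chlorine and the oxygen lie on the same side of that double bond.

Electronic energies in the gas phase, barriers from the reactant at its lowest located minimum; both levels on geometries from B3LYP-D3(BJ)/def2-SVP. -0.9 kcal/mol: by so much this step's barrier moves from B3LYP-D3(BJ)/def2-SVP, 7.7 kcal/mol, to ωB97M-V/def2-TZVP, 6.8 kcal/mol. Its class, 117 steps computed alike, has a median of +0.8 kcal/mol for that change, with eight of ten from -0.7 kcal/mol to +2.2 kcal/mol: this step lies under the lower end of that span. The barrier at B3LYP-D3(BJ)/def2-SVP with the class's median added came within 1.5 kcal/mol of the barrier at ωB97M-V/def2-TZVP in eight of ten or more of these steps: allow for as much on a next step of the class. For this step the sum is 8.5 kcal/mol and the barrier at ωB97M-V/def2-TZVP 6.8 kcal/mol: 1.7 kcal/mol apart, outside the allowance; with nothing added the two barriers lie 0.9 kcal/mol apart; this step is one of the 117 steps counted.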